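Consider the rearrangement `C/[N:5]=[C:1]1/[C@@H]2C[C@@H:3]2[O:7]1>>C[NH:5][C:1]1=[O+:7][C-:3]2C[C@@H]12`, in which a hydrogen moves within one molecule. How high is the barrier of this step, and what is its reaction energy? As for the convention of the answer, unless something else is named, an energy here is an electronic energy at M06-2X/def2-TZVP on geometries from B3LYP-D3(BJ)/def2-SVP in the gas phase, and a barrier is counted from the minimum at the reactant end of the path.

Which bonds change? In the reactant `C/[N:5]=[C:1]1\[O:7][C@H:3]2C[C@@H]12` the hydrogen H3 sits on C3, a carbon that belongs to the three-membered ring and also carries O7. In the product `C[NH:5][C:1]1=[O+:7][C-:3]2C[C@@H]12` the same hydrogen sits on N5. So C3-H3 breaks and N5-H3 forms. In the drawing the double bond moves as well: N5-C1 drops to a single bond and C1-O7 rises to a double bond, which leaves a positive formal charge on O7 and a negative one on C3.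

What kind of transition state carries the hydrogen across? H3 travels from C3 to N5 while O7 and C1 link the two ends, so the reacting atoms form a ring of five. The optimised saddle point has lengths of 1.45 Å for N5-H3 and 1.52 Å for C3-H3 at the transition state.

Do the two bonds to H3 change one by one or jointly? For this question the bond orders are of Wiberg's kind, in the IAO basis and the charges are IAO charges, at B3LYP-D3(BJ)/def2-SVP. The calculation finds that C3-H3 stands at 48% of its change in bond order at the transition state, while N5-H3 stands at 43% of its change in bond order. In the computed path along the path C3-H3 and N5-H3 change together, and along the path the bonds change in one stage.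

Where on the path does the saddle point lie? By the bond orders the saddle point is central.

What does the climb cost? For this hydrogen shift the calculation gives a barrier of 97.7 kcal/mol in electronic energy above the minimum at the reactant end of the path at M06-2X/def2-TZVP//B3LYP-D3(BJ)/def2-SVP in the gas phase.

Where does the product, with its formal charges on O7 and C3, stand against the reactant? The two ends of the path are separated by a reaction energy of 39.0 kcal/mol in electronic energy between the minima at the two ends of the path at M06-2X/def2-TZVP//B3LYP-D3(BJ)/def2-SVP in the gas phase.

In short: a barrier of 97.7 kcal/mol in electronic energy above the minimum at the reactant end of the path at M06-2X/def2-TZVP//B3LYP-D3(BJ)/def2-SVP in the gas phase; a reaction energy of 39.0 kcal/mol in electronic energy between the minima at the two ends of the path at M06-2X/def2-TZVP//B3LYP-D3(BJ)/def2-SVP in the gas phase.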